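`C=CC[N:9]=[N+:1]=[N-:3].COB(OC)[C:6]#[CH:8]`

Azide plus boryl alkyne, written down so I can rebuild it later. On the azide the allyl group sits on N9, the nitrogen at one end of the chain N9, N1, N3. N1 in the middle carries the formal plus charge, and N3, the bare terminal nitrogen, carries the formal minus charge. On the alkyne the dimethoxyboryl group sits on C6, with two methoxy groups on the boron, and C8 at the other end carries one hydrogen. So one reacting nitrogen has a carbon chain on it and the other has no substituent, while one reacting carbon has boron on it and the other has hydrogen.

The reaction as drawn: `C=CC[N:9]=[N+:1]=[N-:3].COB(OC)[C:6]#[CH:8]>>C=CC[n:9]1[n:1][n:3][cH:8][c:6]1B(OC)OC`.

Reading the two sides against each other, N9-C6 forms and N3-C8 forms, two new bonds in the same step. The drawing fixes the connection: the carbon bearing boron ends up bonded to the nitrogen bearing the allyl group, so the two substituents stand on neighbouring atoms of the new ring. The product holds a five-membered ring of three nitrogens and two carbons. N1 stands between N9 and N3 in that ring, just as it stood in the chain. C6-C8 is a triple bond in the alkyne and a ring bond in the product, and N1-N3 is drawn double in the azide and is a ring bond in the product. The formal charges of the azide are gone in the product. The carbon-boron bond, the two methoxy groups and the double bond at the far end of the allyl group are drawn the same on both sides, and the alkene carbons carry no label. How high is the barrier for this step?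

Energies are electronic, at B3LYP-D3(BJ)/def2-SVP; the barrier is counted from the complex of the two partners; each number in a solvent rests on single points at the gas-phase geometries and is set against the gas phase; 0.5 kcal/mol or less counts as about the same. The calculation gives this step a barrier of 17.7 kcal/mol in the gas phase. The conductor-like model raises the barrier by 0.8 kcal/mol in acetonitrile and raises it by 0.4 kcal/mol in toluene: the second counts as about the same as in the gas phase. SMD raises the barrier by 0.3 kcal/mol in acetonitrile and lowers it by 0.3 kcal/mol in toluene: both count as about the same as in the gas phase. C6 keeps its boron and C8 its hydrogen on both sides of the step. The two continuum models part most for toluene: SMD gives a barrier 0.7 kcal/mol lower than the conductor-like model. The charges are IAO charges. The labelled atoms are N9, N1 and N3 of the azide chain and the alkyne carbons C6 and C8: N9-C6 and N3-C8 form at them, and the order of N1-N3 and of C6-C8 goes down. The labelled atoms bear 0.30 e less charge, whatever its sign, at the transition state than at the reactant end of the path. Of every 100 steps computed alike whose labelled atoms bear over 0.10 e less charge, signs aside, at the transition state, acetonitrile in the conductor-like model lowers the barrier in 31, leaves it about the same in 36 and raises it in 33: this step is one of the 33 with the higher barrier; in SMD acetonitrile leaves this step's barrier about the same.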